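I start from the drawing: `C[Se:5]c1ccccc1Cl.FC(F)(F)[C:9](=[O:8])[O:6][OH:7]>>C[Se@@:5](c1ccccc1Cl)=[O:7].FC(F)(F)[C:9]([OH:8])=[O:6]`

Se5 carries a methyl group and an aryl ring. That ring has a chlorine on the carbon next to the one bonded to Se5. On the other partner, O7 carries H7 and is bonded to O6. O6 sits on C9, C9 is double-bonded to O8, and C9 also bears the trifluoromethyl group.

As drawn, from left to right, this step is an oxidation of a selenide to the selenoxide by a peracid.

Now I read off the changes, one bond at a time. Se5-O7 forms. H7-O8 forms. O7-H7 breaks. O7-O6 breaks. C9-O8 drops to a single bond, and O6-C9 rises to a double bond. In the products O7 sits on Se5 and the former H7 sits on O8.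

So one saddle point links these two ends. How high is it? Is that height one number or several? What happens to it as I pass from one kind of energy to the next? I will take the kinds in turn and write each one down before I move on.

Before I quote anything, I fix the convention: unless the sentence names something else, read every energy as electronic energy at ωB97M-V/def2-TZVP on geometries from B3LYP-D3(BJ)/def2-SVP in the gas phase and every barrier as measured from the complex of the two partners.

My starting number is a barrier of 16.4 kcal/mol at ωB97M-V/def2-TZVP//B3LYP-D3(BJ)/def2-SVP in the gas phase, in electronic energy, above the complex of the two partners.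

Now the vibrations enter. What does zero-point energy make of it? I note a barrier of 15.3 kcal/mol at ωB97M-V/def2-TZVP//B3LYP-D3(BJ)/def2-SVP in the gas phase, in electronic energy with zero-point energy, above the complex of the two partners.

Thermal terms are next. What about enthalpy? I write down a barrier of 15.1 kcal/mol at ωB97M-V/def2-TZVP//B3LYP-D3(BJ)/def2-SVP in the gas phase, in enthalpy, above the complex of the two partners.

Now free energy, with every mode kept harmonic. The saddle point carries a barrier of 13.9 kcal/mol at ωB97M-V/def2-TZVP//B3LYP-D3(BJ)/def2-SVP in the gas phase, in free energy (harmonic, 1 atm), above the complex of the two partners.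

The soft modes get a second treatment. The treatment of low modes after Grimme gives each vibration an entropy between that of a harmonic oscillator and that of a free rotor, the closer to the rotor the softer the vibration, while zero-point energy and enthalpy stay harmonic. Applied here, it brings a barrier of 14.8 kcal/mol at ωB97M-V/def2-TZVP//B3LYP-D3(BJ)/def2-SVP in the gas phase, in free energy (low modes after Grimme, 1 atm), above the complex of the two partners.

The standard state is my last switch. The harmonic treatment there stands at a barrier of 13.9 kcal/mol at ωB97M-V/def2-TZVP//B3LYP-D3(BJ)/def2-SVP in the gas phase, in free energy (harmonic, 1 M), above the complex of the two partners. The treatment after Grimme stands at a barrier of 14.8 kcal/mol at ωB97M-V/def2-TZVP//B3LYP-D3(BJ)/def2-SVP in the gas phase, in free energy (low modes after Grimme, 1 M), above the complex of the two partners.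

Where does the step lead? I turn to the two ends of the path.

The step shows a -41.7 kcal/mol reaction energy at ωB97M-V/def2-TZVP//B3LYP-D3(BJ)/def2-SVP in the gas phase, in electronic energy, between the minima at the two ends of the path.

The path also shows a -38.8 kcal/mol reaction energy at B3LYP-D3(BJ)/def2-SVP in the gas phase, in electronic energy, between the minima at the two ends of the path.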